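`Fc1ccccc1[C@@H:5]1[CH:1]=[CH:7][O:8]1>>Fc1ccccc1/[CH:5]=[CH:1]/[CH:7]=[O:8]`

`C[Si](C)(C)[C@H:5]1[CH:1]=[CH:7][O:8]1>>C[Si](C)(C)/[CH:5]=[CH:1]/[CH:7]=[O:8]`

One class holds both reactions shown: taken from left to right as drawn, either one is a four-electron ring opening of a 2H-oxete.

Both reactions share one frame. The left-hand side of each is a single four-membered ring of three carbons and one oxygen, with one carbon-carbon double bond in the ring. By its labels, the ring runs C5, C1, C7, O8 and back to C5, and the double bond lies between C1 and C7. The right-hand side of each is an open chain running from C5 through C1 and C7 to O8, which is the aldehyde oxygen at its end. O8-C5 breaks, and the ring is gone with it. C1-C5 rises to a double bond. O8-C7 rises to a double bond. C7-C1 drops to a single bond. No new bond joins atoms that stand unbonded on the left-hand side.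

The one group changed is the substituent on C5. In the 2-fluorophenyl member it is a benzene ring bound through one ring carbon, with fluorine on the neighbouring ring carbon, three bonds away from C5. In the trimethylsilyl member it is a silicon atom bearing three methyl groups, bound directly to C5. On the left-hand side the group sits on the atom whose bond to O8 breaks; on the right-hand side it sits on that same atom, C5, at one end of the C1-C5 double bond.

Which member has the lower, that is the more negative, reaction energy is said only for differences above 1.0 kcal/mol; right-hand side less left-hand side, taken between the reactant and the product, each at its lowest located minimum: that is either member's reaction energy; what is compared throughout is the electronic reaction energy at B3LYP-D3(BJ)/def2-SVP; reactants and products keep their gas-phase structures, and the solvent model is applied to these in a single-point calculation.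

The 2-fluorophenyl member's reaction energy in the gas phase amounts to -33.8 kcal/mol, the trimethylsilyl member's to -30.5 kcal/mol; the difference comes to 3.3 kcal/mol, and the lower value belongs to the 2-fluorophenyl member.

Taken in a conductor-like polarizable continuum model of acetonitrile, the reaction energy is -36.0 kcal/mol in the 2-fluorophenyl member's case and -31.9 kcal/mol in the trimethylsilyl member's; the two differ by 4.1 kcal/mol, with the 2-fluorophenyl member the lower.

On paper, the trimethylsilyl member's reaction forwards and the 2-fluorophenyl member's backwards add up to an exchange, whose energy is the trimethylsilyl member's reaction energy less the 2-fluorophenyl member's.

The step from the gas phase to the conductor-like model of acetonitrile changes the reaction energy of the 2-fluorophenyl member by -2.2 kcal/mol and that of the trimethylsilyl member by -1.4 kcal/mol; that takes the difference from +3.3 kcal/mol to +4.1 kcal/mol: a change of 0.8 kcal/mol.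

For 368 pairs from 264 reactions of the class, the median sizes are 1.0 kcal/mol for the shift of a reaction energy and 0.6 kcal/mol for the change of a difference; in eight pairs out of ten the change stays at 1.1 kcal/mol or less; of 303 pairs with a lower member in the gas phase, that member is still the lower in the conductor-like model of acetonitrile in 289, the other one in none, and the call is too close in 14; that count includes this pair.

In the case of one more pair from this class, the difference in the gas phase serves as the estimate in the conductor-like model of acetonitrile, to within 1.1 kcal/mol eight times out of ten; in 289 of the 303 ranked pairs the lower member stays the same; for a single reaction energy the median shift is 1.0 kcal/mol, above the difference's 0.6 kcal/mol yet under two times that; agreement between the two settings is counted; the accuracy of the continuum model is a separate matter.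

Held against that rule, this pair's difference changes by 0.8 kcal/mol, within the rule's 1.1 kcal/mol; the ranking is the same both times: the 2-fluorophenyl member lies lower in the gas phase and in the conductor-like model of acetonitrile.

How often such an estimate holds was counted on some computed cases of the class; for further cases it may hold less often.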